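A sceptic starts with what is drawn, and what is drawn is this: `CCC(=O)[C:4]1=[CH:6][CH2:3][C:9](=[O:8])[C@@H:1]1C>>CCC(=O)/[C:4]([CH:6]=[CH2:3])=[CH:1]\C.[C-:9]#[O+:8]`. The molecule on the left holds a ring of five atoms with a ketone in it. C9 is the carbon of that ketone, double-bonded to O8, and its two neighbours in the ring are C1 and C3. C1 carries a methyl group and one hydrogen, and it is joined to C4. C3 is a methylene group, and it is joined to C6. C6 holds one hydrogen and is double-bonded to C4. C4 carries the side chain, a propanoyl group with a carbonyl of its own, and the bonds of that chain stand outside the list of those that change.

The right-hand side tells what has to happen to the ring. C3-C9 breaks and C1-C9 breaks, which frees C9 and O8 as carbon monoxide. C9-O8 rises to a triple bond. C3-C6 rises to a double bond, C4-C1 rises to a double bond, and C6-C4 drops to a single bond. The other product is an open-chain diene that still carries the propanoyl group on C4 and the methyl group on C1.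

The step drawn here, read from left to right, is a cheletropic loss of carbon monoxide from a cyclic ketone to a diene.

A drawing settles which bonds are involved; the cost has to be asked for. Three things have to be known. How high is the barrier? Where on the path does the transition state lie? And do C3-C9 and C1-C9 break together, or one after the other?

Each number needs its terms fixed ahead of it: unless something else is named, an energy here is an electronic energy at B3LYP-D3(BJ)/def2-SVP in the gas phase, and a barrier is counted from the minimum at the reactant end of the path. By bond order is meant the Wiberg bond order in the IAO basis.

The bonds to watch are the two ring bonds at C9: 2% into the stretch of the path in which the bonds change, the electronic energy at B3LYP-D3(BJ)/def2-SVP in the gas phase stands at 18.6 kcal/mol above the minimum at the reactant end of the path; C3-C9 is 1.61 Å long (bond order 0.90), C1-C9 is 1.58 Å long (0.90).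

How high does the path go, and does a second level of theory give the same height? The calculation finds a barrier of 52.4 kcal/mol in electronic energy above the minimum at the reactant end of the path at B3LYP-D3(BJ)/def2-SVP in the gas phase. Beside it stands a barrier of 55.0 kcal/mol in electronic energy above the minimum at the reactant end of the path at ωB97M-V/def2-TZVP//B3LYP-D3(BJ)/def2-SVP in the gas phase.

Where does that top lie? The transition state comes at 51% of the stretch of the path in which the bonds change. Does that position lean toward either end? Judged by how far the bond changes have come, the transition state is central. Is there a resting place between the ring and the products, an intermediate that has to be counted separately? The path runs in one stage.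

That leaves the question about the bonds to the ketone carbon. The measure is the place on the path at which each of the two has reached the midpoint of its change. C3-C9 is half changed at 42% of the stretch of the path in which the bonds change, and C1-C9 is half changed at 49% of that stretch.

What stands of those bonds on the far side of the transition state? Once more the two ring bonds at C9 are the place to look: 97% into the stretch of the path in which the bonds change, the electronic energy at B3LYP-D3(BJ)/def2-SVP in the gas phase stands at 38.9 kcal/mol above the minimum at the reactant end of the path; C3-C9 is 2.79 Å long (bond order 0.04), C1-C9 is 2.58 Å long (0.07). At 97% of that stretch the path is not yet at its end: the energy there lies 8.7 kcal/mol above the minimum at the product end of the path. The step comes with a reaction energy of 30.2 kcal/mol in electronic energy between the minima at the two ends of the path at B3LYP-D3(BJ)/def2-SVP in the gas phase.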